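I start with the drawing. The hydroxy member is `N[c:4]1[nH][c:3](N)[c:2](O)[cH:5]1`, the amino member is `N[c:2]1[cH:5][c:4](N)[nH][c:3]1N`. Both are five-membered rings holding one ring nitrogen. C3 and C4 flank that nitrogen, and each carries an amino group. C5 carries only hydrogen. C2 sits between C3 and C5, and C2 is where the two members differ: a hydroxy group in one, an amino group in the other.

Now the event, written out for the hydroxy member: `N[c:4]1[nH][c:3](N)[c:2](O)[cH:5]1>>N[C@:4]12N[C@@:3]1(N)[C:2](O)=[CH:5]2`. C3-C4 forms across the ring, and with the ring nitrogen that closes a ring of three atoms. The varied group stands next to a reacting atom, C3, and not on an atom that takes the new bond.

What would that change do? The forecaster reasoned that C2 ends as one terminus of the remaining double bond. It reasoned that an amino group there should stabilise the product side through conjugation with that double bond, and that part of this gain should already be present at the transition state. The forecaster also thought that the amino groups on C2 and C3 press on each other in the flat reactant, and that this should ease once C3 pyramidalises. It judged that the hydroxy group would gain less on both counts. Against this, the forecaster thought that the amino group would also steady the reactant by donation, though only slightly. The amino member was expected to climb the lower barrier.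

I need energies now, and their convention comes with them: the level is ωB97M-V/def2-TZVP//B3LYP-D3(BJ)/def2-SVP in the gas phase and the energies are given in electronic energy, unless something else is named; a barrier is counted from the minimum at the reactant end of the path. As the calculation gives it, the barrier in electronic energy above the minimum at the reactant end of the path at ωB97M-V/def2-TZVP//B3LYP-D3(BJ)/def2-SVP in the gas phase of the hydroxy member and that of the amino member lie 1.0 kcal/mol apart, which counts as about the same.

On the two barriers: the blind forecast that the amino member would have the lower barrier does not hold: the barrier in electronic energy above the minimum at the reactant end of the path at ωB97M-V/def2-TZVP//B3LYP-D3(BJ)/def2-SVP in the gas phase for the amino member, 78.4 kcal/mol, and that for the hydroxy member, 79.4 kcal/mol, are about the same.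

Next I look at the transition states. One definition beforehand: by bond order is meant the Wiberg bond order in the IAO basis, by charge the IAO charge, at B3LYP-D3(BJ)/def2-SVP. On C3-C4 and its two carbons, the calculation finds that the two members are about the same in the share of its change in bond order that C3-C4 has made, the charge on C3 and the charge on C4, all at the transition state. On the position along the path, the transition state is central in both members.

Where does the step end? By the calculation, the reaction energy in electronic energy between the minima at the two ends of the path at ωB97M-V/def2-TZVP//B3LYP-D3(BJ)/def2-SVP in the gas phase for the hydroxy member, 67.5 kcal/mol, is higher than that for the amino member, 64.6 kcal/mol.

I close with the geometry's own level. For the hydroxy member the calculation gives an 83.1 kcal/mol barrier in electronic energy above the minimum at the reactant end of the path at B3LYP-D3(BJ)/def2-SVP in the gas phase for the hydroxy member. For the amino member it gives an 81.0 kcal/mol barrier in electronic energy above the minimum at the reactant end of the path at B3LYP-D3(BJ)/def2-SVP in the gas phase for the amino member.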